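`CCC[C:10]1=[CH:4][CH2:5][S:3](=O)(=O)[CH2:9][CH:2]=[CH:1]1`

Let us start with the sulfur. S3 carries two oxygens and is bonded to two methylene carbons, C5 and C9. Each methylene carbon has an alkene carbon beside it: C4 next to C5, C2 next to C9. A propyl chain sits on C10, which is double-bonded to C4 and singly bonded to C1, and C1 is double-bonded to C2. The ring on the left has seven members.

Drawn out, the step is `CCC[C:10]1=[CH:4][CH2:5][S:3](=O)(=O)[CH2:9][CH:2]=[CH:1]1>>CCC/[C:10]([CH:4]=[CH2:5])=[CH:1]/[CH:2]=[CH2:9].O=[S:3]=O`.

As drawn, from left to right, this step is a cheletropic loss of sulfur dioxide from a 2,7-dihydrothiepine 1,1-dioxide to a hexa-1,3,5-triene whose middle double bond is cis along the chain.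

Reading across the arrow, C5-S3 and C9-S3 break, and the sulfur leaves with both of its oxygens. C4-C10 and C1-C2 drop to single bonds, while C5-C4, C10-C1 and C2-C9 rise to double bonds.

How high is the barrier to all this? And when one saddle point can be quoted as several numbers, which of them do we mean by "the barrier"?

We need a reference before we can talk about any of them. Unless something else is named, an energy here is an electronic energy at ωB97M-V/def2-TZVP on geometries from B3LYP-D3(BJ)/def2-SVP in the gas phase, and a barrier is counted from the reactant at its lowest located minimum. Our starting figure is a barrier of 38.4 kcal/mol in electronic energy above the reactant at its lowest located minimum at ωB97M-V/def2-TZVP//B3LYP-D3(BJ)/def2-SVP in the gas phase.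

Now we walk through the kinds of energy. With zero-point energy included, the step has a barrier of 35.7 kcal/mol in electronic energy with zero-point energy above the reactant at its lowest located minimum at ωB97M-V/def2-TZVP//B3LYP-D3(BJ)/def2-SVP in the gas phase. As enthalpy, we write down a barrier of 36.4 kcal/mol in enthalpy above the reactant at its lowest located minimum at ωB97M-V/def2-TZVP//B3LYP-D3(BJ)/def2-SVP in the gas phase. The free energy comes next, and the calculation has a barrier of 34.3 kcal/mol in free energy (harmonic, 1 atm) above the reactant at its lowest located minimum at ωB97M-V/def2-TZVP//B3LYP-D3(BJ)/def2-SVP in the gas phase.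

The low modes can be handled another way: in the treatment after Grimme, the entropy of each vibration lies between that of a harmonic oscillator and that of a free rotor, the softer the vibration the closer to the rotor, while zero-point energy and enthalpy stay harmonic. That treatment gives a barrier of 34.8 kcal/mol in free energy (low modes after Grimme, 1 atm) above the reactant at its lowest located minimum at ωB97M-V/def2-TZVP//B3LYP-D3(BJ)/def2-SVP in the gas phase.

What about the standard state? The harmonic treatment gives a barrier of 34.3 kcal/mol in free energy (harmonic, 1 M) above the reactant at its lowest located minimum at ωB97M-V/def2-TZVP//B3LYP-D3(BJ)/def2-SVP in the gas phase. The treatment after Grimme gives a barrier of 34.8 kcal/mol in free energy (low modes after Grimme, 1 M) above the reactant at its lowest located minimum at ωB97M-V/def2-TZVP//B3LYP-D3(BJ)/def2-SVP in the gas phase.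

Now we turn to the level of theory. Keeping the structures of the saddle point and of the minima on both sides as B3LYP-D3(BJ)/def2-SVP gave them, the barrier in electronic energy above the reactant at its lowest located minimum in the gas phase is 21.3 kcal/mol at B3LYP-D3(BJ)/def2-SVP, 35.3 kcal/mol at PBE0-D3(BJ)/def2-TZVP, 32.4 kcal/mol at ωB97X-D/6-311+G(d,p) and 38.4 kcal/mol at ωB97M-V/def2-TZVP. Set against the level that supplied the geometries, in electronic energy in the gas phase, the change from B3LYP-D3(BJ)/def2-SVP to PBE0-D3(BJ)/def2-TZVP//B3LYP-D3(BJ)/def2-SVP raises the barrier, counted from the reactant at its lowest located minimum, by 14.0 kcal/mol. Likewise, in electronic energy in the gas phase, the change from B3LYP-D3(BJ)/def2-SVP to ωB97X-D/6-311+G(d,p)//B3LYP-D3(BJ)/def2-SVP raises the barrier, counted from the reactant at its lowest located minimum, by 11.1 kcal/mol.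

Last come the continuum models of solvent. Going from the gas phase to a conductor-like polarizable continuum model of acetonitrile at B3LYP-D3(BJ)/def2-SVP, in electronic energy, moves the barrier, counted from the reactant at its lowest located minimum, by 0.9 kcal/mol, which counts as about the same. Next, going from the gas phase to a conductor-like polarizable continuum model of toluene at B3LYP-D3(BJ)/def2-SVP, in electronic energy, moves the barrier, counted from the reactant at its lowest located minimum, by 0.6 kcal/mol, which counts as about the same. And finally, going from the gas phase to the SMD (solvation model based on density) continuum model of toluene at B3LYP-D3(BJ)/def2-SVP, in electronic energy, moves the barrier, counted from the reactant at its lowest located minimum, by 0.6 kcal/mol, which counts as about the same.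

Where does the step lead? It ends at a reaction energy of 18.2 kcal/mol in electronic energy between the minima at the two ends of the path at ωB97M-V/def2-TZVP//B3LYP-D3(BJ)/def2-SVP in the gas phase. The calculation also has a reaction energy of 7.3 kcal/mol in electronic energy between the minima at the two ends of the path at B3LYP-D3(BJ)/def2-SVP in the gas phase.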